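Notes for later, on one forecast and its check. The forecaster could see the structures, the bonds that change, the level, the medium and what was asked. It could see no number from the calculation: no energy, no length, no bond order.

The step as drawn: `Cl[C:3]1=[CH:8][CH:9]=[CH:1]CC1.C[C:7]#[C:5]C=O>>C[C:7]1=[C:5](C=O)[C@@H:1]2CC[C@@:3]1(Cl)[CH:8]=[CH:9]2`. As drawn, from left to right, this step is a Diels-Alder reaction with an alkyne as the dienophile. Turning an acyl group about its bond to the alkyne carbon can give more than one saddle point, and only one of them is given here, so its barrier is not shown to be the lowest; a check of eight reactions of amide, aldehyde, trifluoromethyl ketone and diester alkynes (b3lyp-d3bj with def2-svp, up to five starts each) found two to four, the two lowest about the same in height on six, close on two. Partner A is `Cl[C:3]1=[CH:8][CH:9]=[CH:1]CC1`, which bears C1, C3, C8 and C9, and partner B is `C[C:7]#[C:5]C=O`, which bears C5 and C7.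

Reading the drawing first. Partner A is a ring of six atoms with the double bonds C3-C8 and C9-C1, linked through C8 and C9. Chlorine sits on C3, and two methylene groups close the ring between C1 and C3. Partner B is a chain of four carbons: a methyl group on C7, the triple bond C7-C5, and an aldehyde group on C5. Two bonds form, C3-C7 and C1-C5. C8-C9 rises to a double bond, while C3-C8 and C9-C1 drop to single bonds and C7-C5 drops from a triple to a double bond. The atoms C1, C9, C8, C3, C7 and C5 make up a new ring of six atoms in the product, and the two methylene groups remain as a bridge between C1 and C3.

The forecaster mistakenly reasoned that the aldehyde group would make C5 the more electrophilic alkyne carbon, when in fact that is C7, the carbon β to the carbonyl. It expected the bond to the unsubstituted end of the diene, C1-C5, to be the shorter forming bond. The forecaster thought the chlorine-bearing end at C3 less nucleophilic at carbon. It expected the methyl group on C7 to hold that bond back too, so C3-C7 should be the longer forming bond.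

For the height of the climb, the forecaster argued that an alkyne should be a somewhat poorer dienophile than a comparable alkene. It reasoned that the forming ring would have to bend a linear unit. The aldehyde group and a diene locked in a ring should help. It reasoned that an entropic penalty for bringing two molecules together would come on top of the electronic barrier. The forming bonds should still be long and the diene only partly distorted, and the forecaster concluded that the transition state would be early.

Now the calculation. The saddle point has a single imaginary frequency of 432i cm-1, and the path has a single stage.

Take the two forming bonds one at a time. The optimised structure has C3-C7 at 2.22 Å at the transition state; the forecast of 2.55 Å for C3-C7 came out 0.33 Å too long. On the other new bond, the geometry shows C1-C5 at 2.32 Å. The forecast of 2.15 Å for C1-C5 came out 0.17 Å too short. For scale, the drawn product gives C3-C7 at 1.53 Å at the product end of the path and C1-C5 at 1.52 Å.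

Bond orders come next, starting with the bonds already present in the reactants. Bond orders are Wiberg bond orders in the IAO basis and charges are IAO charges, at B3LYP-D3(BJ)/def2-SVP. Within the ring of partner A the saddle point shows a C8-C9 bond order of 1.35 at the transition state, a C3-C8 bond order of 1.44 and a C9-C1 bond order of 1.51. In partner B the alkyne unit carries a C7-C5 bond order of 2.34. The two new bonds show a C3-C7 bond order of 0.33 and a C1-C5 bond order of 0.25. In terms of progress, C3-C7 has covered 34% of the way to its product bond order, and C1-C5 has covered 26% of the way to its product bond order. The two forming bonds have made 30% of their change in bond order on average. On where the saddle point sits along the path, the blind forecast that the transition state would be early holds: the transition state is early.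

Charge crosses between the partners as well: partner A has given up 0.13 e of charge at the transition state, and partner B has taken up 0.13 e of charge at the transition state.

Now the energies. Unless the sentence names something else, read every energy as free energy (harmonic, 1 atm) at ωB97M-V/def2-TZVP on geometries from B3LYP-D3(BJ)/def2-SVP in the gas phase and every barrier as measured from the separated molecules. Orbitals to start with: the gap from the HOMO of partner A to the LUMO of partner B at B3LYP-D3(BJ)/def2-SVP, 4.1 eV, is smaller than the gap from the HOMO of partner B to the LUMO of partner A at B3LYP-D3(BJ)/def2-SVP, 6.3 eV. Between the two ends of the step the calculation has a reaction energy of -33.5 kcal/mol in free energy (harmonic, 1 atm) between the separate, relaxed molecules of the two sides at ωB97M-V/def2-TZVP//B3LYP-D3(BJ)/def2-SVP in the gas phase. Splitting the climb into distortion and interaction, the 19.1 kcal/mol of electronic energy to distort partner A, the 14.2 kcal/mol of electronic energy to distort partner B and the electronic interaction energy of -19.8 kcal/mol between them add up to the barrier of 13.5 kcal/mol in electronic energy above the separated molecules at B3LYP-D3(BJ)/def2-SVP in the gas phase. For the climb to the saddle point, the figure to compare is a barrier that comes to 36.6 kcal/mol in free energy (harmonic, 1 atm) above the separated molecules at ωB97M-V/def2-TZVP//B3LYP-D3(BJ)/def2-SVP in the gas phase. The blind forecast of 27.0 kcal/mol for the barrier in free energy (harmonic, 1 atm) above the separated molecules at ωB97M-V/def2-TZVP//B3LYP-D3(BJ)/def2-SVP in the gas phase came out 9.6 kcal/mol too low.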